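The bonds that have to be made and broken stand in `CN(C)C(=O)[C@@:3]1(C(F)(F)F)[CH2:7][C:1](=O)[O:4]1>>CN(C)C(=O)[C:3](C(F)(F)F)=[CH2:7].O=[C:1]=[O:4]`: C7-C1 breaks and C3-O4 breaks. The step drawn here, read from left to right, is a loss of carbon dioxide from a beta-lactone ([2+2] cycloreversion to an alkene). C7-C3 rises to a double bond, and O4-C1 rises to a double bond. The reactant `CN(C)C(=O)[C@@:3]1(C(F)(F)F)[CH2:7][C:1](=O)[O:4]1` holds a four-membered ring of C3, C7, C1 and O4, and no atom in it carries a formal charge. C3 is the stereocentre of the drawing, and beside its two ring bonds it bears a trifluoromethyl group and a dimethylamide group. C7 is a methylene carbon bonded to C3 and C1. C1 is the carbonyl carbon of the ring ester, with an exocyclic oxygen, and O4 is the ester oxygen that links it to C3. The alkene `[CH2:7]=[C:3](C(=O)N(C)C)C(F)(F)F` has no stereocentre, and C7 forms its methylene end. In the second product, `O=[C:1]=[O:4]`, C1 stands between O4 and the former carbonyl oxygen.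

Every barrier here is an electronic energy at B3LYP-D3(BJ)/def2-SVP; a barrier is counted from the reactant at its lowest located minimum; nothing was optimised in a solvent model: the gas-phase geometries are kept, and the energy in such a model is computed on them as they are. In the gas phase this step's barrier is 43.1 kcal/mol; in a conductor-like polarizable continuum model of toluene it is 42.3 kcal/mol, a shift of -0.8 kcal/mol with the change of medium. Looking at all 172 counted steps of this class, the shifts centre on a median of -2.1 kcal/mol, with eight of ten inside -3.5 kcal/mol to -0.3 kcal/mol; this step, itself counted, lies within that span. When a further step of the class is taken up, the class's rule gives that step's barrier in the conductor-like model of toluene as the one in the gas phase less 2.1 kcal/mol, plus or minus 1.8 kcal/mol, the span's greatest distance from the median; the margin tells how well the one medium's barrier can stand in for the other's, nothing on the continuum model's accuracy; the margin of this class is larger than half of its median shift (1.8 kcal/mol against 2.1 kcal/mol): in eight of ten counted steps the barrier shifts the same way, by -3.5 kcal/mol at one end and -0.3 kcal/mol at the other. For the step at hand, 43.1 kcal/mol less 2.1 kcal/mol gives 41.0 kcal/mol; in the conductor-like model of toluene the calculation finds 42.3 kcal/mol, and that leaves 1.3 kcal/mol, inside the margin; with nothing taken off the gap would be 0.8 kcal/mol: on this step the rule does worse than leaving the barrier as it is. This step's gas-phase barrier is better taken from ωB97M-V/def2-TZVP, which on the same geometries gives 51.0 kcal/mol.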